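`CC(C)CC[C@:3]1([Cl:9])[N:5]=[N:4]1`

C3-N5 and C3-N4 are the bonds to track in `CC(C)CC[C@:3]1([Cl:9])[N:5]=[N:4]1>>CC(C)CC[C:3][Cl:9].[N:5]#[N:4]`. The step drawn here, read from left to right, is a loss of dinitrogen from a diazirine to a carbene. On the left, `CC(C)CC[C@:3]1([Cl:9])[N:5]=[N:4]1` is a single molecule with a three-membered ring. The ring members are C3, N4 and N5, with N5-N4 drawn as a double bond. N4 and N5 carry no substituents. C3 is the only ring carbon, and it bears two substituents: the chlorine Cl9 and a chain of two methylene groups ending in a carbon with two methyl groups. On the right stand two separate molecules. C3-N5 and C3-N4 are gone on this side, and no bond here joins a pair of atoms that was unbonded on the left. `CC(C)CC[C:3][Cl:9]` is the carbene, with C3 bonded only to Cl9 and to the chain. `[N:5]#[N:4]` is dinitrogen, made up of N4 and N5, with N5-N4 drawn as a triple bond. Each reaction energy is taken between the separate, relaxed molecules of the two sides; only the level of the energy changes: the geometries are those of B3LYP-D3(BJ)/def2-SVP; the energies are electronic, in the gas phase. At B3LYP-D3(BJ)/def2-SVP this step's reaction energy is 15.6 kcal/mol; at B3LYP-D3(BJ)/def2-TZVP it is 7.9 kcal/mol, a shift of -7.7 kcal/mol. Within the class, over 107 counted steps, shifts run from -8.5 kcal/mol to -7.2 kcal/mol in eight cases of ten, with a median of -7.9 kcal/mol; this step is among those counted and lies inside that span. Given a further step of the class, its reaction energy at B3LYP-D3(BJ)/def2-SVP less 7.9 kcal/mol stands for the one at B3LYP-D3(BJ)/def2-TZVP, give or take 0.7 kcal/mol, as far as that span reaches from the median; that margin is on the change of level alone. Worked on this step, 15.6 kcal/mol less 7.9 kcal/mol makes 7.7 kcal/mol, where B3LYP-D3(BJ)/def2-TZVP gives 7.9 kcal/mol; 0.2 kcal/mol apart, inside the margin.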